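`[H]/N=[C:2](/C)[N:4](C)C/[CH:6]=[CH:3]\O`

What is the barrier of this step at two levels of theory, where does it stand among the steps of its class, and what allowance does that give for a next step? As drawn, C2 is the amidine carbon, bearing a methyl group and an imine nitrogen with its hydrogen and joined to N4, while C3 and C6 are the two carbons of an enol double bond, with a hydroxyl group on C3 and a methylene group linking C6 to N4: `[H]/N=[C:2](/C)[N:4](C)C/[CH:6]=[CH:3]\O>>[H]/N=[C:2](/C)[C@H:3](O)[C@@H:6]1C[N:4]1C`. The steps of one class all share one pattern of changing bonds between the same elements; in this step a carbon-carbon bond forms, a carbon-nitrogen bond forms, a carbon-nitrogen bond breaks and a carbon-carbon double bond becomes a single bond; the members are steps that start from one molecule, taken from two public data sets and computed anew. The class takes in which changing bonds share an atom and leaves out all else in a structure; in size the members go up to 10 non-hydrogen atoms. N4 bears a methyl group as its third substituent, and C3 and C6 each bear one hydrogen. The reactant is an open chain, with N4 standing between C2 and the methylene group. In this step C2-C3 forms, N4-C6 forms, N4-C2 breaks and C3-C6 drops to a single bond. At the saddle point the reacting atoms C2, C3, C6 and N4 form a ring of four atoms. New in the product is a three-membered ring of N4, C6 and the methylene carbon, an aziridine with the methyl group on N4. C3 now bears the hydroxyl group and one hydrogen and stands between C2 and C6, and C2 is an imine carbon with C3 as its new neighbour. Barriers from the minimum at the reactant end of the path, in electronic energy, in the gas phase, on geometries optimised at B3LYP-D3(BJ)/def2-SVP. At M06-2X/def2-TZVP this step's barrier is 76.5 kcal/mol, at ωB97M-V/def2-TZVP 75.6 kcal/mol: a move by -0.9 kcal/mol. Among the 182 steps of its class computed alike the median move is -1.1 kcal/mol; between -2.2 kcal/mol and -0.2 kcal/mol lie eight of ten: this step lies inside that span. For a next step computed alike expect the barrier at ωB97M-V/def2-TZVP within 1.1 kcal/mol of its barrier at M06-2X/def2-TZVP plus the class's median: eight of ten or more of the counted steps lay inside. Taken as it is, this step's barrier at M06-2X/def2-TZVP misses the one at ωB97M-V/def2-TZVP by 0.9 kcal/mol; with the median added the sum reads 75.4 kcal/mol and misses by 0.2 kcal/mol: within the allowance. This step is itself among the 182 steps counted.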